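`FC(F)(F)[C:5](=[CH2:6])/[C:7](c1ccccc1)=[CH:4]\[CH3:8]`

Two substituents sit on the internal carbons of the reacting chain. C5 bears the trifluoromethyl group and is doubly bonded to the methylene end C6. C7 bears the phenyl ring and stands between C5 and C4, and C4 carries the methyl carbon C8, which holds H8. The step as drawn is `FC(F)(F)[C:5](=[CH2:6])/[C:7](c1ccccc1)=[CH:4]\[CH3:8]>>FC(F)(F)/[C:5]([CH3:6])=[C:7](\c1ccccc1)[CH:4]=[CH2:8]`.

The step drawn here, read from left to right, is a [1,5]-sigmatropic hydrogen shift.

The H8-C8 bond breaks and the H8-C6 bond forms. C8-C4 and C7-C5 each rise to a double bond, while C4-C7 and C5-C6 each drop to a single bond.

From these structures alone, what height of barrier should one anticipate? The forecaster reasoned that the hydrogen would have to bridge two carbons that are not directly bonded. It reasoned that the diene would also pay a conformational price to reach the s-cis arrangement. The phenyl ring on C7 was thought to change little. The forecaster judged the trifluoromethyl group on C5 a passive spectator. It expected a barrier typical of the parent diene shift, lowered by the extra substitution at the internal carbons. For the energy of the step, the forecaster reasoned that substitution would favour the product with its tetrasubstituted alkene. It expected twisting around that alkene to consume the gain, with the step still running downhill.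

What follows is electronic energy at ωB97M-V/def2-TZVP on geometries from B3LYP-D3(BJ)/def2-SVP in the gas phase wherever nothing else is named, with each barrier counted from the reactant at its lowest located minimum.

The saddle point of this shift has a barrier in electronic energy above the reactant at its lowest located minimum at ωB97M-V/def2-TZVP//B3LYP-D3(BJ)/def2-SVP in the gas phase that comes to 39.9 kcal/mol.

The blind forecast of 34.0 kcal/mol for the barrier in electronic energy above the reactant at its lowest located minimum at ωB97M-V/def2-TZVP//B3LYP-D3(BJ)/def2-SVP in the gas phase lies 5.9 kcal/mol under the calculated value.

That figure is one of several for the same saddle point. With zero-point energy included, the calculation yields a barrier in electronic energy with zero-point energy above the reactant at its lowest located minimum at ωB97M-V/def2-TZVP//B3LYP-D3(BJ)/def2-SVP in the gas phase that comes to 37.4 kcal/mol. The next kind of energy supplies a barrier in enthalpy above the reactant at its lowest located minimum at ωB97M-V/def2-TZVP//B3LYP-D3(BJ)/def2-SVP in the gas phase that comes to 36.5 kcal/mol. The free energy then enters with a barrier in free energy (harmonic, 1 atm) above the reactant at its lowest located minimum at ωB97M-V/def2-TZVP//B3LYP-D3(BJ)/def2-SVP in the gas phase that comes to 38.8 kcal/mol. Treating the low modes separately gives a barrier in free energy (low modes after Grimme, 1 atm) above the reactant at its lowest located minimum at ωB97M-V/def2-TZVP//B3LYP-D3(BJ)/def2-SVP in the gas phase that comes to 38.3 kcal/mol.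

The standard state of a free energy names the pressure or concentration to which each species is referred, and for dissolved species the convention is a molar concentration. On the molar convention the harmonic treatment gives a barrier in free energy (harmonic, 1 M) above the reactant at its lowest located minimum at ωB97M-V/def2-TZVP//B3LYP-D3(BJ)/def2-SVP in the gas phase that comes to 38.8 kcal/mol. The low-mode treatment on that convention gives a barrier in free energy (low modes after Grimme, 1 M) above the reactant at its lowest located minimum at ωB97M-V/def2-TZVP//B3LYP-D3(BJ)/def2-SVP in the gas phase that comes to 38.3 kcal/mol.

The count may also begin on the path itself, which yields a barrier in electronic energy above the minimum at the reactant end of the path at ωB97M-V/def2-TZVP//B3LYP-D3(BJ)/def2-SVP in the gas phase that comes to 39.8 kcal/mol.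

Where the step leads remains. The step ends with a 4.1 kcal/mol reaction energy in electronic energy between the minima at the two ends of the path at ωB97M-V/def2-TZVP//B3LYP-D3(BJ)/def2-SVP in the gas phase. The path also shows a 4.5 kcal/mol reaction energy in electronic energy between the minima at the two ends of the path at B3LYP-D3(BJ)/def2-SVP in the gas phase. The step carries a 1.3 kcal/mol reaction energy in electronic energy between the separate, relaxed molecules of the two sides at ωB97M-V/def2-TZVP//B3LYP-D3(BJ)/def2-SVP in the gas phase.

The blind forecast of -2.0 kcal/mol for the reaction energy in electronic energy between the separate, relaxed molecules of the two sides at ωB97M-V/def2-TZVP//B3LYP-D3(BJ)/def2-SVP in the gas phase lies 3.3 kcal/mol under the calculated value.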